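`[H]/N=C(C)\[CH:7]=[CH:2]/[O:1][C:6](=O)O`

C6-C7 has to be made and C6-O1 has to be broken in this reaction: `[H]/N=C(C)\[CH:7]=[CH:2]/[O:1][C:6](=O)O>>[H]/N=C(/C)[CH:7]([C:6](=O)O)[CH:2]=[O:1]`. In this step a carbon-carbon bond forms, a carbon-oxygen bond breaks, a carbon-oxygen single bond becomes a double bond and a carbon-carbon double bond becomes a single bond; the steps of its class, steps that start from one molecule, taken from a public data set and computed anew, all share this pattern of bonds between the same elements. Of a structure only the changing bonds, and which of them have an atom in common, decide on membership; 10 non-hydrogen atoms is the largest member's size. The reactant is an open-chain molecule with a double bond between C7 and C2. C7 carries one hydrogen and an imine carbon, and that imine carbon bears a methyl group and a nitrogen with one hydrogen on it. C2 carries one hydrogen and the oxygen O1. O1 links C2 to C6, the central carbon of a carbonic acid half ester: besides O1, C6 holds a doubly bonded oxygen and a hydroxyl group. That group on C6 has to pass from O1 to C7, the neighbour of C2. At the saddle point C6, O1, C2 and C7 form a ring of four atoms. C2-O1 rises to a double bond and C2-C7 drops to a single bond. The product is new in two places: C2 is now an aldehyde carbon, with O1 as its carbonyl oxygen, and C7 is now a saturated carbon bearing one hydrogen, the imine carbon, C2 and a carboxylic acid group built on C6. Counted from the minimum at the reactant end of the path: electronic energies, gas phase, geometries from B3LYP-D3(BJ)/def2-SVP throughout. The barrier of this step: 63.0 kcal/mol at B3LYP-D3(BJ)/def2-SVP; 64.0 kcal/mol at ωB97M-V/def2-TZVP; the move, +1.0 kcal/mol. Eight of ten of the 82 steps of its class computed alike show a move between -0.2 kcal/mol and +2.8 kcal/mol, with a median of +1.4 kcal/mol: this step lies inside that span. The class's median move, +1.4 kcal/mol, is smaller than the allowance, so it is the allowance that counts; what carries over to a next step computed alike is the barrier at B3LYP-D3(BJ)/def2-SVP plus the class's median, with an allowance of 1.6 kcal/mol, as an estimate of the barrier at ωB97M-V/def2-TZVP: of the steps counted, eight of ten or more bear that out. With nothing added this step's barriers at B3LYP-D3(BJ)/def2-SVP and at ωB97M-V/def2-TZVP lie 1.0 kcal/mol apart; the sum with the median, 64.4 kcal/mol, is 0.4 kcal/mol off, within the allowance. This step belongs to the 82 steps counted.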